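The chloro member is `C[C:8]([O:6][C@H:1](Cl)[CH:5]=[CH2:3])=[CH2:7]>>C[C:8](=[O:6])[CH2:7][CH2:3]/[CH:5]=[CH:1]\Cl`, and the ethyl member is `CC[C@H:1]([CH:5]=[CH2:3])[O:6][C:8](C)=[CH2:7]>>CC/[CH:1]=[CH:5]\[CH2:3][CH2:7][C:8](C)=[O:6]`. Each of the two reactions drawn here, read from left to right, is a Claisen-type [3,3]-sigmatropic rearrangement of an allyl vinyl or allyl aryl ether, sulfide or amine.

Both reactions share one framework: the ether oxygen O6 joins C1 of an allyl unit to C8 of a vinyl unit. C1 is bonded to C5, which is double-bonded to the methylene carbon C3; C8 carries a methyl group and is double-bonded to the methylene carbon C7. The reacting atoms O6, C1, C5, C3, C7 and C8 form a ring of six. In both reactions C7-C3 forms and O6-C1 breaks. C8-O6 and C1-C5 each rise to a double bond, and C7-C8 and C5-C3 each drop to a single bond. The one changed group sits on C1, an atom that loses a bond: a chlorine atom in the chloro member, an ethyl group in the ethyl member. Each product is an open-chain methyl ketone, with the methylene carbons C7 and C3 between the carbonyl carbon C8 and the alkene carbon C5; C1 keeps the changed group.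

Which barrier is the lower is said only for gaps over 1.0 kcal/mol; both levels are asked on one set of geometries, optimised at B3LYP-D3(BJ)/def2-SVP; the numbers compared are electronic energies in the gas phase; a barrier means, for both members, the height above the reactant at its lowest located minimum. The barriers at M06-2X/def2-TZVP are 37.4 kcal/mol for the chloro member and 35.2 kcal/mol for the ethyl member; the gap is 2.2 kcal/mol, and the lower barrier is the ethyl member's. At ωB97M-V/def2-TZVP the barrier is 36.9 kcal/mol for the chloro member and 34.6 kcal/mol for the ethyl member: the two lie 2.3 kcal/mol apart, and the ethyl member has the lower barrier. With the change of level the chloro member's barrier moves by -0.5 kcal/mol and the ethyl member's by -0.6 kcal/mol; with its sign, as the ethyl member's barrier less the chloro member's, the gap reads -2.2 kcal/mol and then -2.3 kcal/mol: a move of 0.1 kcal/mol. Among 1,459 counted pairs that 1,490 reactions of the class form, a single barrier moves by a median of 1.2 kcal/mol, the gap of a pair by a median of 0.2 kcal/mol, signs left aside; eight of ten gaps keep within 0.4 kcal/mol; 820 of the pairs have a gap that is called at M06-2X/def2-TZVP: at ωB97M-V/def2-TZVP the order is kept in 753 of these, turned round in none and too close to call in 67; the count holds this pair too. With a further pair of the class in view, the gap at M06-2X/def2-TZVP carries over to ωB97M-V/def2-TZVP as it is, within 0.4 kcal/mol in eight cases of ten; a single barrier is another matter: its median move, 1.2 kcal/mol, is at least twice the gap's, 0.2 kcal/mol; none of these numbers says how accurate either level is. This pair's own move of the gap, 0.1 kcal/mol, lies within the 0.4 kcal/mol of eight in ten; the pair's order holds: the ethyl member has the lower barrier at M06-2X/def2-TZVP and at ωB97M-V/def2-TZVP.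

How often such an estimate holds was counted on some computed cases of the class; for further cases it may hold less often.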